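The forecaster had before it the two drawn structures, the list of bonds that change, and the level and medium of the calculation. It had no geometry, no energy and no bond order. The step itself is `C[C:1](C)(/[CH:2]=[NH+:4]\[CH2-:9])[CH2:3]O>>C[C:1](C)=[CH:2][NH:4][CH2:9][CH2:3]O`. In the reactant `[CH2-:9]/[NH+:4]=[CH:2]\[C:1](C)(C)[CH2:3]O` the nitrogen N4 bears a formal positive charge and is flanked by C2 and by the methylene carbon C9, which bears a formal negative charge. C1 is a quaternary carbon carrying two methyl groups, C2 and the hydroxymethyl carbon C3. In the product `C[C:1](C)=[CH:2][NH:4][CH2:9][CH2:3]O` no formal charges remain. Between the two pictures C3-C1 breaks and C3-C9 forms, and the reacting atoms C1, C2, N4, C9 and C3 make up a ring of five atoms at the transition state.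

The forecaster pictured a concerted shift of C3 from C1 to C9. It reasoned that the three-atom ylide unit and the breaking carbon-carbon bond would supply six electrons to a cyclic array, so that the shift should be electronically allowed. The forecaster argued that an allowed rearrangement of this kind should need little activation, and it thought that the cost of bending C3 over the framework of the four other atoms would set the barrier. The forecaster judged that a charge-separated reactant giving a neutral enamine should release much energy. It inferred that such a step should have an early transition state. It therefore expected C3-C1 to be only moderately stretched and C3-C9 to be still long, with C3 bridging the two termini.

The geometry of the saddle point comes before any energy. The calculation places C3 between its two partners, with 2.37 Å for C3-C1 and 2.51 Å for C3-C9 at the transition state. For what follows, by bond order is meant the Wiberg bond order in the IAO basis, by charge the IAO charge, at B3LYP-D3(BJ)/def2-SVP on the data set's geometries. The migrating carbon keeps a bond order of 0.36 for C3-C1 at the transition state and a bond order of 0.40 for C3-C9. On the share of change in each: C3-C1 has made 62% of its change in bond order, and C3-C9 has made 40% of its change in bond order. For the pair, the two forming and breaking bonds have made 51% of their change in bond order on average. The three bonds of the framework are described by a bond order of 1.43 for C1-C2, a bond order of 1.27 for N4-C2 and a bond order of 1.25 for C9-N4. The calculation assigns a charge of -0.33 e on C9, a charge of -0.13 e on C3 and a charge of -0.01 e on C1.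

The question of height needs a convention: what follows is electronic energy at B3LYP-D3/TZVP in the gas phase wherever nothing else is named, with each barrier counted from the reactant as the data set optimised it on its own. The RGD1 data set reports no path followed from this saddle point at a DFT level; it assigned the saddle point to this reaction with a trained classifier; the energies, at B3LYP-D3/TZVP, are the set's own, and the bond orders and charges are ours, at B3LYP-D3(BJ)/def2-SVP on the set's geometries. The data set lists this step in the opposite direction: the side told here as the reactant is the one that it lists as the product, and the barrier told here is counted from the data set's own energies of the saddle point and of that side. The calculation gives a 45.1 kcal/mol barrier in electronic energy at B3LYP-D3/TZVP in the gas phase (above the reactant as the data set optimised it on its own). For the balance between the two sides it gives a reaction energy in electronic energy at B3LYP-D3/TZVP in the gas phase (between the molecules of the two sides, each as the data set optimised it on its own) that comes to -33.9 kcal/mol. The way back has a reverse barrier of 79.0 kcal/mol in electronic energy at B3LYP-D3/TZVP in the gas phase (above the product as the data set optimised it on its own).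

The verdicts can now be taken item by item. On the barrier: the blind forecast of 18.0 kcal/mol for the barrier in electronic energy at B3LYP-D3/TZVP in the gas phase (above the reactant as the data set optimised it on its own) lies 27.1 kcal/mol under the calculated value. On the position of the transition state: the blind forecast that the transition state would be early does not hold: the saddle point is central. On the breaking bond: the blind forecast of 2.05 Å for C3-C1 at the transition state is 0.32 Å shorter than the calculated value. On the forming bond: the forecast of 2.35 Å for C3-C9 is 0.16 Å shorter than the calculated value.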